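`N#CC[C@@H:2]1[C:1](=O)[CH:5]=[C:3]1Cl`

The bonds that have to be made and broken run among C1, C2, C3 and C5, and you read them off the labelled reaction: `N#CC[C@@H:2]1[C:1](=O)[CH:5]=[C:3]1Cl>>N#CC/[CH:2]=[C:3](/Cl)[CH:5]=[C:1]=O`. As drawn, from left to right, this step is an electrocyclic ring opening of a cyclobutenone to a vinylketene.

Start on the left. What is in the ring? Four carbons, joined in the order C1, C2, C3, C5 and back to C1. C1 is the carbonyl carbon and bears the ketone oxygen. C5 carries one hydrogen and is joined to C3 by the double bond of the ring. C3 carries the chlorine. C2 carries one hydrogen and a cyanomethyl group, a methylene that bears the cyano group, and C2 is the one stereocentre of the molecule, drawn with a defined configuration. The ring bond C1-C2 therefore links the carbonyl carbon to the carbon with the side chain.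

Which bond goes? C1-C2 breaks, and the ring is open. Does a bond appear between atoms that were apart? None does: everything else is a change of order along the chain C2, C3, C5, C1. What happens along that chain? C3-C2 rises to a double bond. C5-C3 drops to a single bond. C1-C5 rises to a double bond.

What is new in `N#CC/[CH:2]=[C:3](/Cl)[CH:5]=[C:1]=O`? An open chain with a ketene end, in which C1 bears two double bonds, one to C5 and one to the oxygen, and an alkene at C2-C3, with the chlorine on C3 and the stereocentre at C2 gone. The cyano group and its methylene stand outside the bonds that change.

Both barriers count from the reactant at its lowest located minimum, at B3LYP-D3(BJ)/def2-SVP, with geometries and harmonic frequencies of that level, as an ideal gas at 298.15 K and 1 atm; in this class one molecule passes through the saddle point. A Gibbs free energy of activation adds to the electronic barrier the changes in zero-point energy, thermal enthalpy and, times minus the temperature, entropy. A correction of -1.8 kcal/mol leads from 26.4 kcal/mol in electronic energy to 24.6 kcal/mol in free energy. By itself the entropy term is -0.1 kcal/mol: on one molecule's way to the saddle point, translation and nearly all rotation stay as they were. In the 606 reactions counted for this class the median correction is -1.8 kcal/mol, four in five from -2.4 kcal/mol to -1.3 kcal/mol; here it lies inside that range. What to try on a further reaction of the class: take off 1.8 kcal/mol, allow a margin of 0.6 kcal/mol; at least four cases in five stayed inside that. For this reaction the median correction gives 24.6 kcal/mol, the computed barrier 24.6 kcal/mol: a gap of 0.0 kcal/mol, inside the margin.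

How often such an estimate holds was counted on some computed cases of the class; for further cases it may hold less often.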